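I start with what the forecaster could see. It had the two drawn structures, the list of bonds that change, the method and the question. It had no energy, no length and no bond order from any calculation.

The reactant is `CC(C)(C)O[C@@H:5]([O:2][CH:8]=[CH2:4])[CH:6]=[CH2:9]`. The product is `CC(C)(C)O/[CH:5]=[CH:6]/[CH2:9][CH2:4][CH:8]=[O:2]`. I read the change off the drawing. O2 carries a vinyl group, C8 and C4. O2 is also joined to C5, and C5 carries the vinyl group C6 and C9 and a tert-butoxy group. C4-C9 forms. O2-C5 breaks. C8-O2 rises to a double bond, and C5-C6 rises to a double bond. C4-C8 drops to a single bond, and C6-C9 drops to a single bond. The reacting atoms close a ring of six atoms at the transition state, and its shape is a boat.

Now the forecast. The forecaster reasoned that the boat shape would cost extra energy compared with a chair. It thought the oxygen substituent on C5 would support positive character growing at that carbon as its bond to O2 stretches. It expected this support to pull the barrier down again. The forecaster reasoned that the breaking bond could therefore be stretched a good way at the top. The forming carbon-carbon contact should, to the forecaster, still be long there. The forecaster concluded that the transition state would stand near the middle of the path, which it called central.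

Next I go to the geometry of the saddle point. I take the forming bond. The optimised structure has a C4-C9 distance of 2.61 Å at the transition state. The forecast of 2.25 Å for C4-C9 was 0.36 Å too short. For scale, the finished bond shows a C4-C9 distance of 1.54 Å at the product end of the path.

Then the breaking bond. It starts from an O2-C5 distance of 1.44 Å at the reactant end of the path. At the top I find an O2-C5 distance of 2.12 Å at the transition state. On this length, the forecast of 2.02 Å for O2-C5 was 0.10 Å too short, which counts as a hit.

Is this one true saddle point? The vibrational analysis returns a single imaginary frequency of 240i cm-1. I commit to it and move on.

How high is the climb? I need a convention before any energy: energies are given in electronic energy at ωB97M-V/def2-TZVP//B3LYP-D3(BJ)/def2-SVP in the gas phase, unless something else is named, and a barrier is counted from the minimum at the reactant end of the path. The calculation gives a 30.9 kcal/mol barrier in electronic energy above the minimum at the reactant end of the path at ωB97M-V/def2-TZVP//B3LYP-D3(BJ)/def2-SVP in the gas phase. The blind forecast of 29.5 kcal/mol for the barrier in electronic energy above the minimum at the reactant end of the path at ωB97M-V/def2-TZVP//B3LYP-D3(BJ)/def2-SVP in the gas phase was 1.4 kcal/mol too low, which counts as a hit. The whole step ends with a reaction energy of -16.5 kcal/mol in electronic energy between the minima at the two ends of the path at ωB97M-V/def2-TZVP//B3LYP-D3(BJ)/def2-SVP in the gas phase.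

One question is left: where on the path does the top stand? I need bond orders for that, and a word on what they are: bond orders are Wiberg bond orders in the IAO basis and charges are IAO charges, at B3LYP-D3(BJ)/def2-SVP. I ask each of the two bonds how far it has come. C4-C9 has covered 21% of the way to its product bond order at the transition state. O2-C5 has covered 71% of the way to its product bond order. I also want one figure for the pair: on average the two forming and breaking bonds stand at 46% of their change in bond order. As to the place of the top on the path, the blind forecast that the transition state would be central holds: this is a central transition state.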